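Any account of this cycloaddition begins with the two molecules and their frontier orbitals: partner A is `CC[C:1](C)=[N+:4]=[N-:9]`, which bears C1, N4 and N9, and partner B is `[CH:8]1=[CH:7]C1`, which bears C7 and C8. The calculation places the HOMO of partner A at -5.4 eV at B3LYP-D3(BJ)/def2-SVP and the LUMO of partner B at 0.1 eV at B3LYP-D3(BJ)/def2-SVP. In the opposite pairing stand the HOMO of partner B at -6.9 eV at B3LYP-D3(BJ)/def2-SVP and the LUMO of partner A at -1.0 eV at B3LYP-D3(BJ)/def2-SVP. Which pairing lies closer in energy? In the computed orbitals, the gap from the HOMO of partner A to the LUMO of partner B at B3LYP-D3(BJ)/def2-SVP, 5.5 eV, is smaller than the gap from the HOMO of partner B to the LUMO of partner A at B3LYP-D3(BJ)/def2-SVP, 5.9 eV.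

The drawn structures fix what has to happen. C1-C7 forms and N9-C8 forms, so a new ring closes onto the existing three-membered carbon ring. C1 carries a methyl and an ethyl group, whereas C7 and C8 each carry one hydrogen. C7-C8 drops to a single bond, as does C1-N4.

How close have the two molecules come at the saddle point, where the reacting atoms form a ring of five atoms? The optimised structure has 2.31 Å for C1-C7 and 2.43 Å for N9-C8 at the transition state. How far have the new bonds developed at these distances? One convention is needed here: the bond orders are of Wiberg's kind, in the IAO basis and the charges are IAO charges, at B3LYP-D3(BJ)/def2-SVP. By that measure, the bond order of C1-C7 at the transition state, 0.26, and that of N9-C8, 0.21, are about the same, and on average the two forming bonds stand at 23% of their change in bond order at the transition state. The double bond of partner B retains a C7-C8 bond order of 1.66. As to its place between the two ends of the path, this is an early transition state, and along the path the bonds change in one stage.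

In which direction does charge flow between the molecules? In the computed populations, partner A has given up 0.13 e of charge at the transition state.

The energies remain, and they need a convention as well: what follows is electronic energy at ωB97M-V/def2-TZVP on geometries from B3LYP-D3(BJ)/def2-SVP in the gas phase wherever nothing else is named, with each barrier counted from the complex of the two partners. How high is the climb, and how strongly does it depend on the functional chosen? In the comparison of methods, keeping the structures of the saddle point and of the minima on both sides as B3LYP-D3(BJ)/def2-SVP gave them, the barrier in electronic energy above the complex of the two partners in the gas phase is 7.6 kcal/mol at B3LYP-D3(BJ)/def2-SVP, 9.4 kcal/mol at M06-2X/6-311+G(d,p), 9.0 kcal/mol at M06-2X/6-31G(d), 10.9 kcal/mol at ωB97X-D/def2-TZVP and 9.3 kcal/mol at ωB97M-V/def2-TZVP. Where does the step end? The path closes with a reaction energy of -65.0 kcal/mol in electronic energy between the minima at the two ends of the path at ωB97M-V/def2-TZVP//B3LYP-D3(BJ)/def2-SVP in the gas phase.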